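`C[Si](C)(C)[N:4]=[N+:7]=[N-:1].CC(=O)[C:8](C)=[CH2:3]>>CC(=O)[C@:8]1(C)[N:4]([Si](C)(C)C)[N:7]=[N:1][CH2:3]1`

`C[Si](C)(C)[N:4]=[N+:7]=[N-:1].C[C:8](C)=[CH2:3]>>C[Si](C)(C)[N:4]1[N:7]=[N:1][CH2:3][C:8]1(C)C`

The two reactions drawn here belong to one class: read from left to right, each is a 1,3-dipolar cycloaddition of an azide to an alkene.

One group separates the two structures: the acetyl member bears an acetyl group on C8 where the methyl member bears a methyl group. In both members, C8 also carries a methyl group and is joined by a double bond to C3, a methylene end. The alkene of the acetyl member is a ketone with its carbonyl carbon attached directly to C8; the alkene of the methyl member is isobutene, a hydrocarbon. The azide is the same in both: trimethylsilyl azide, a chain of three nitrogen atoms, N4, N7 and N1, with the trimethylsilyl group on N4, a formal positive charge on N7 and a formal negative charge on N1. Two bonds form, N4-C8 and N1-C3, and none is drawn as breaking. N4-N7 drops to a single bond, and C8-C3 drops to a single bond. The changed group stands directly on C8, an atom that takes on a new bond. Each product is a five-membered ring of N4, N7, N1, C3 and C8, with a double bond between N7 and N1 and the trimethylsilyl group on N4. In the acetyl member's product, C8 bears the acetyl and methyl groups and is a stereocentre; in the methyl member's product, it bears two methyl groups.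

Gaps of 1.0 kcal/mol or less are left uncalled; the geometries come from the gas phase for both media; electronic energy and the level B3LYP-D3(BJ)/def2-SVP hold for every barrier here; for either member a barrier is the height above the separated molecules.

In the gas phase, the acetyl member has a barrier of 12.0 kcal/mol and the methyl member one of 18.0 kcal/mol, a gap of 6.0 kcal/mol with the acetyl member as the lower.

In a conductor-like polarizable continuum model of acetonitrile one finds a barrier of 14.0 kcal/mol for the acetyl member and of 19.0 kcal/mol for the methyl member: the acetyl member has the lower one, by 5.0 kcal/mol.

The acetyl member's barrier moves by +2.0 kcal/mol from the gas phase to the conductor-like model of acetonitrile, the methyl member's by +1.0 kcal/mol; with its sign, as the methyl member's barrier less the acetyl member's, the gap reads +6.0 kcal/mol and then +5.0 kcal/mol: a move of 1.0 kcal/mol.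

Among 490 counted pairs that 505 reactions of the class form, 1.4 kcal/mol is the median size of a barrier's move and 0.5 kcal/mol that of a gap's; eight of ten gaps move by 1.1 kcal/mol or less; of the 278 pairs whose gap is called in the gas phase, the order is kept in the conductor-like model of acetonitrile by 228, turned round by none and too close to call for 50; this pair is among those counted.

With a further pair of the class in view, the estimate of the gap in the conductor-like model of acetonitrile is the gap in the gas phase, to within 1.1 kcal/mol in eight cases of ten; against a gap's 0.5 kcal/mol, a barrier's own median move is 1.4 kcal/mol: twice as much or more; none of these numbers says how accurate the continuum model is.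

Here the gap moves by 1.0 kcal/mol and so lies within the 1.1 kcal/mol that eight of ten keep; the pair's order holds: the acetyl member has the lower barrier in the gas phase and in the conductor-like model of acetonitrile.

How often such an estimate holds was counted on some computed cases of the class; for further cases it may hold less often.

B3LYP-D3(BJ)/def2-SVP puts the gas-phase barriers too low: on the same geometries ωB97M-V/def2-TZVP gives 19.0 kcal/mol for the acetyl member and 24.1 kcal/mol for the methyl member.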